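Begin at the reactant end of the path, before any bond has started to change. You have two separate molecules in front of you, and the step as drawn is `Cl[C:9]#[N+:4][O-:8].FC(F)(F)Oc1ccc([C:5]#[N:7])cc1>>FC(F)(F)Oc1ccc(-[c:5]2[o:8][n:4][c:9](Cl)[n:7]2)cc1`. As drawn, from left to right, this step is a 1,3-dipolar cycloaddition of a nitrile oxide to a nitrile.

What do you see in the nitrile oxide, `[O-:8][N+:4]#[C:9]Cl`? You see a chain of three atoms: C9, N4 and O8. C9 is joined to N4 by a triple bond, and N4 is joined to O8 by a single bond. N4 carries the formal positive charge and O8 the formal negative charge. A chlorine atom sits on C9, and that is the one substituent on this chain. O8 stands at the other end and bears nothing beyond N4.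

Now take the nitrile, `[N:7]#[C:5]c1ccc(OC(F)(F)F)cc1`. Its reacting part is the cyano group, with C5 joined to N7 by a triple bond. N7 bears no substituent. C5 sits directly on a six-membered benzene ring, and the ring position para to C5 carries the trifluoromethoxy group, attached through its oxygen atom.

Which atoms meet? Read the labels in the product, `FC(F)(F)Oc1ccc(-[c:5]2[o:8][n:4][c:9](Cl)[n:7]2)cc1`. It holds a five-membered ring that runs from C5 to O8, on to N4, on to C9, on to N7 and back to C5. Two bonds form: C9-N7 joins the carbon end of the nitrile oxide to the nitrogen of the cyano group, and O8-C5 joins the oxygen end to the carbon of the cyano group. No drawn link between two atoms is lost in this step. C9-N4 and N7-C5 are triple bonds in the reactants and ring bonds in the product. N4-O8 stays in place as a link of the new ring.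

What do the reacting atoms carry along? In the product the chlorine still stands on C9, now between N4 and N7. The benzene ring still stands on C5, now between O8 and N7, with the trifluoromethoxy group para to it. Between these two ends lies one saddle point, where the reacting atoms C9, N4, O8, C5 and N7 form a ring of five atoms.

Counted from the complex of the two partners, the energies are electronic, at B3LYP-D3(BJ)/def2-SVP in the gas phase; how far a bond has come is measured by the share made of its change in Wiberg bond order from end to end of the path. This step's barrier is 14.2 kcal/mol and its reaction energy -58.5 kcal/mol. At the saddle point C9-N7 measures 2.05 Å (bond order 0.29) and O8-C5 measures 2.35 Å (bond order 0.18). 19%: so far, on the mean, the two forming bonds have come at the saddle point; over 59 steps of the class, computed alike, the median is 21%, and the middle eight tenths run from 19% to 23%: this step lies at the lower edge of that span, within a point of its end. Cut in two at their median reaction energy, -52.5 kcal/mol, these steps part so: the more downhill half has its saddle points at a median of 20%, the other half at 22%: in this class the bonds have come less far at the saddle points of the more downhill steps; this step is of the more downhill half. Beside two other classes computed alike, from the most downhill on, each with its median reaction energy and the median of how far the bonds have come at its saddle points: this step's class, 59 steps: -52.5 kcal/mol, 21%; a [3,3]-sigmatropic rearrangement of an allylic cyanate or thiocyanate to an isocyanate or isothiocyanate, 165 steps: -29.7 kcal/mol, 38%; a [2+2] cycloreversion of a beta-lactone to a ketene and a carbonyl compound, 167 steps: +25.3 kcal/mol, 62%. In this step's class the bonds have come within 2 points of the class's median in eight of ten or more of the steps: so much to allow for on a next step of the class; less far the more downhill that next step is.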